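In `C/[N:6]=[N+:9](\C)[N-:2]C(=O)C(F)(F)F.N#C[C:5](C#N)=[CH2:7]>>C[N:6]1[N:9](C)[N:2](C(=O)C(F)(F)F)[CH2:7][C:5]1(C#N)C#N` the bonds to be made are N6-C5 and N2-C7. N6-N9 drops to a single bond, and C5-C7 drops to a single bond; no connection between two atoms is broken outright. The step drawn here, read from left to right, is a 1,3-dipolar cycloaddition of an azimine to an alkene. The azimine is an open chain of three nitrogen atoms, N6, N9 and N2. N6 stands at one end of the chain, carries a methyl group and is joined by a double bond to N9. N9 stands in the middle, bears a second methyl group and the formal positive charge, and is joined by a single bond to N2. N2 stands at the other end and bears the formal negative charge and a trifluoroacetyl group, which is a carbonyl carbon attached to a trifluoromethyl group. The alkene has two carbon atoms. C5 carries two cyano groups, and C7 is a methylene end with two hydrogens. The pairing as drawn links N6, the end with the methyl group, to C5, the carbon with the cyano groups, and it links N2, the end with the trifluoroacetyl group, to C7. The methyl groups, the trifluoroacetyl group and both cyano groups stay on their atoms. The product holds a new ring of five atoms, N6, N9, N2, C7 and C5, and no nitrogen in it carries a formal charge. C5 now bears N6, C7 and both cyano groups, and C7 is a methylene group between N2 and C5. On geometries from B3LYP-D3(BJ)/def2-SVP throughout: electronic energies in the gas phase, with barriers from the complex of the two partners. Counted from the separated molecules this step's barrier at B3LYP-D3(BJ)/def2-SVP is negative, -7.0 kcal/mol: the two first bind to a complex 13.9 kcal/mol below them, and the saddle point still lies below where they started; so the barriers here count from that complex. One caution: in a basis of this size each partner borrows the other's basis functions once the two are close, which lowers the complex and the transition state by a few kcal/mol against the separated molecules (basis-set superposition). This step's barrier is 6.9 kcal/mol at B3LYP-D3(BJ)/def2-SVP and 10.7 kcal/mol at ωB97M-V/def2-TZVP: it moves by +3.8 kcal/mol. That move has a median of +4.7 kcal/mol in its class (186 steps computed alike) and runs from +2.8 kcal/mol to +6.3 kcal/mol in eight of ten: this step lies inside that span. For a next step of this class computed alike: add the class's median to the barrier at B3LYP-D3(BJ)/def2-SVP and allow for 1.9 kcal/mol: in eight of ten or more of these steps the sum lay that near the barrier at ωB97M-V/def2-TZVP. For this step the sum is 11.6 kcal/mol and the barrier at ωB97M-V/def2-TZVP 10.7 kcal/mol: 0.9 kcal/mol apart, within the allowance; without the median added the miss is 3.8 kcal/mol; this step is itself among the 186 steps counted.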